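Question: in the step below, what is each molecule, which bonds are gone, which are new, and what does the calculation give for the step?

In `N#C[C:2]1=[C:1](C#N)[C@H:10]2[CH2:11][CH2:3][C@@H:6]1[CH:9]=[C:4]2C1CCC1>>N#C[c:2]1[c:1](C#N)[cH:10][c:4](C2CCC2)[cH:9][cH:6]1.[CH2:11]=[CH2:3]`, a cyano group sits on C1 and another on C2, a cyclobutyl group sits on C4, and one hydrogen sits on each of C10 and C6, the two atoms at which bonds break. The step drawn here, read from left to right, is a retro-Diels-Alder loss of an alkene from a bicyclooctadiene to an arene.

The reactant is a bicyclic dinitrile whose bridgehead carbons, C10 and C6, are joined by three bridges of two atoms each: the double-bonded pair C1 and C2, the double-bonded pair C4 and C9, and the methylene pair C11 and C3. C10 is bonded to C1, C4 and C11, and C6 to C2, C9 and C3. Both bridgeheads are stereocentres as drawn, and the arene has none. Two bonds break: C10-C11 and C6-C3. No new connection between atoms appears on the product side. C11 and C3 leave as ethene, and C3-C11 rises to a double bond. The six carbons C10, C1, C2, C6, C9 and C4 already form a six-membered ring in the reactant, and that ring is the benzene ring of the dinitrile product. C10-C1, C2-C6, C6-C9 and C10-C4, drawn single in the reactant, gain double-bond character. C1-C2 and C9-C4, the two double bonds of the reactant, become bonds of the benzene ring. In the arene, C10 lies between C1 and C4, so the cyclobutyl group stands meta to the cyano group on C1 and para to the one on C2.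

By reaction energy is meant the difference between the separate, relaxed molecules of the two sides; both levels are run on one set of geometries, from B3LYP-D3(BJ)/def2-SVP; electronic energies in the gas phase are used throughout. This step's reaction energy is 3.8 kcal/mol at M06-2X/def2-TZVP and 7.0 kcal/mol at ωB97M-V/def2-TZVP: the reaction energy shifts by +3.2 kcal/mol. Among the 149 steps counted for this class, the median shift is +3.3 kcal/mol and eight of ten fall between +2.9 kcal/mol and +3.8 kcal/mol; among those counted, this step lies inside that span. As to a further step of the class, its reaction energy at M06-2X/def2-TZVP plus 3.3 kcal/mol stands for the one at ωB97M-V/def2-TZVP, allowing 0.5 kcal/mol (how far that span reaches from its median); the margin is on the shift between the two levels alone, not on how accurate either level is. On this step: 3.8 kcal/mol plus 3.3 kcal/mol gives 7.1 kcal/mol; the calculation at ωB97M-V/def2-TZVP has 7.0 kcal/mol; the difference, 0.1 kcal/mol, is inside the margin.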